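Start at the reactant end of the path, with nothing assumed and the two partners as drawn: `CC[S@@:6](=O)c1ccccc1Cl.C[C:9](=[O:3])[O:7][OH:4]>>CC[S@@:6](=O)(c1ccccc1Cl)=[O:4].C[C:9]([OH:3])=[O:7]`.

As drawn, from left to right, this step is an oxidation of a sulfoxide to a sulfone by a peracid.

Check the drawing atom by atom. In the sulfoxide `CC[S@@:6](=O)c1ccccc1Cl`, S6 carries an ethyl group, one oxygen and a benzene ring with a chlorine on the neighbouring ring carbon. In the peracid `C[C:9](=[O:3])[O:7][OH:4]`, H4 is bonded to O4, O4 is joined to O7, O7 is joined to C9, and C9 holds O3 by a double bond and also carries a methyl group. Now the right-hand side. O4 stands on S6, the former H4 stands on O3, and O7 has parted from O4. So two bonds form, S6-O4 and H4-O3, and two break, O4-H4 and O4-O7. In the drawing C9 keeps both of its oxygens: O7-C9 rises to a double bond and C9-O3 drops to a single bond. O4 is the atom to watch, giving up H4 and O7 and taking S6 in their place. A drawing with one arrow leaves open how these atoms move, so the calculation has to be asked.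

The terms of the account come next: barriers are counted from the complex of the two partners; unless something else is named they are given in electronic energy, in the gas phase, at B3LYP-D3(BJ)/def2-SVP. The bonds get a measure too: the bond orders are of Wiberg's kind, in the IAO basis.

Look at O4: how far from S6, how far from O7, how far from H4? At 1% of the stretch of the path in which the bonds change the electronic energy at B3LYP-D3(BJ)/def2-SVP in the gas phase is 12.2 kcal/mol above the complex of the two partners, with S6-O4 at 2.51 Å (bond order 0.06), H4-O3 at 1.77 Å (0.09), O4-H4 at 0.99 Å (0.75), O4-O7 at 1.44 Å (0.93).

Where does the transition state lie? The transition state lies at 49% of the stretch of the path in which the bonds change. How far have the bonds moved there? The four forming and breaking bonds have made 28% of their change in bond order at the transition state, on average: by that measure (under 40% early, over 60% late) it is early; where it lies on the way, in per cent of the stretch, is another measure. Which has come further at that point, O4-O7 or O4-H4? At the transition state, O4-H4 is less advanced than O4-O7.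

And how high does this transition state stand? The calculation finds a barrier in electronic energy above the complex of the two partners at B3LYP-D3(BJ)/def2-SVP in the gas phase that comes to 22.6 kcal/mol. A second opinion stands right beside it: a barrier in electronic energy above the complex of the two partners at ωB97M-V/def2-TZVP//B3LYP-D3(BJ)/def2-SVP in the gas phase that comes to 27.7 kcal/mol. The path has a single stage.

Back to O4: which neighbour holds it now, S6 or O7? At 73% of the stretch of the path in which the bonds change the electronic energy at B3LYP-D3(BJ)/def2-SVP in the gas phase is 16.1 kcal/mol above the complex of the two partners, with S6-O4 at 1.84 Å (bond order 0.66), H4-O3 at 1.50 Å (0.25), O4-H4 at 1.08 Å (0.60), O4-O7 at 2.07 Å (0.21).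

The point at 73% of that stretch is not the path's end: its energy stands 68.9 kcal/mol above the minimum at the product end of the path. For the step, the calculation gives a -52.8 kcal/mol reaction energy in electronic energy between the minima at the two ends of the path at B3LYP-D3(BJ)/def2-SVP in the gas phase.

Do O4-O7 and O4-H4 change together, or one after the other? Along the path O4-O7 changes before O4-H4. And H4-O3, set against O4-H4? Along the path H4-O3 and O4-H4 change together. And H4-O3, set against O4-O7? Along the path H4-O3 lags behind O4-O7. A basis as small as def2-SVP describes oxidised sulfur poorly. This step's reaction energy is better taken from ωB97M-V/def2-TZVP, which on the same geometries gives -71.1 kcal/mol.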